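`FC(F)[C:3](C(F)F)=[O+:4][O-:6].[OH2:8]>>FC(F)[C:3](C(F)F)([O:4][OH:6])[OH:8]`

`Fc1cccc([C:3](c2cccc(F)c2)=[O+:4][O-:6])c1.[OH2:8]>>Fc1cccc([C:3](c2cccc(F)c2)([O:4][OH:6])[OH:8])c1`

The pair shown is made of two reactions of a single class: from left to right as drawn, an addition of the O-H bond of a single water or alcohol molecule across a carbonyl oxide, computed in the gas phase each time.

Both reactions share the same reacting atoms. The left-hand side of each holds two molecules: a carbonyl oxide, in which C3 is doubly bonded to O4 and O4 is singly bonded to O6, with a positive formal charge on O4 and a negative one on O6, and a water molecule, in which O8 carries H8. The right-hand side of each is one neutral molecule. Two bonds are new there: C3-O8 forms, and O6-H8 forms. The O8-H8 bond is lost, and C3-O4 drops to a single bond. On the right-hand side, C3 carries a hydroxyl group through O8 and a chain of O4 and O6 that ends in H8. The group that changes stands directly on C3, an atom whose bonds change, and two copies of it are present on each side. In the difluoromethyl member, each group is bonded to C3 through its own carbon, which carries two fluorine atoms. In the 3-fluorophenyl member, each group is bonded to C3 through a carbon of a six-membered ring, and the fluorine stands on the ring carbon two positions from that point of attachment.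

The four numbers rest on the structures optimised at B3LYP-D3(BJ)/def2-SVP; both reaction energies are defined alike: the difference between the separate, relaxed molecules of the two sides, with the left-hand side subtracted; gas phase and electronic energy are common to the four reaction energies; two reaction energies within 1.0 kcal/mol of each other are too close to call; otherwise the more negative one is named as the lower.

Taken at B3LYP/def2-SVP, the reaction energy is -55.9 kcal/mol in the difluoromethyl member's case and -38.0 kcal/mol in the 3-fluorophenyl member's, so that the difluoromethyl member lies 17.9 kcal/mol lower.

For the reaction energy at B3LYP-D3(BJ)/def2-SVP the calculation returns -59.0 kcal/mol for the difluoromethyl member and -41.6 kcal/mol for the 3-fluorophenyl member: the difluoromethyl member is lower in reaction energy by 17.4 kcal/mol.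

Subtracting the difluoromethyl member's reaction energy from the 3-fluorophenyl member's gives the energy of a formal exchange: the 3-fluorophenyl member's reaction forwards, the difluoromethyl member's backwards.

On going from B3LYP/def2-SVP to B3LYP-D3(BJ)/def2-SVP the reaction energy of the difluoromethyl member shifts by -3.1 kcal/mol, the one of the 3-fluorophenyl member by -3.6 kcal/mol; the difference between the two changes by 0.5 kcal/mol, from +17.9 kcal/mol to +17.4 kcal/mol.

In this class, where 132 pairs of 95 reactions are counted, the median shift of a reaction energy is 4.5 kcal/mol in size, the median change of a difference 0.8 kcal/mol; eight in ten differences change by 2.0 kcal/mol or less; for the 95 pairs that can be ranked at B3LYP/def2-SVP, the ranking at B3LYP-D3(BJ)/def2-SVP is the same in 77, reversed in 1 and too close to call in 17; this pair is part of that count.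

Given a further pair from this class, the difference at B3LYP/def2-SVP is kept as the estimate at B3LYP-D3(BJ)/def2-SVP, with 2.0 kcal/mol either way covering eight cases out of ten; of the 95 ranked pairs the ranking survives in 77; single reaction energies are shifted at least twice as much, 4.5 kcal/mol against 0.8 kcal/mol in the median; what is measured is the change of level, not the error of either level.

In this pair the difference changes by 0.5 kcal/mol, within the rule's 2.0 kcal/mol; at B3LYP/def2-SVP as at B3LYP-D3(BJ)/def2-SVP, the lower reaction energy belongs to the difluoromethyl member.

How often such an estimate holds was counted on some computed cases of the class; for further cases it may hold less often.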